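`C[C:5](C)=[S+:8][O-:7].C[C:1]#[C:2]C(F)F`

How does this sulfur compound join the triple bond, and how far does the barrier differ from one setting to another?

The ring in which the bonds change has five atoms at the transition state, C5, S8, O7, C1 and C2, and these labels belong to the reaction as drawn: `C[C:5](C)=[S+:8][O-:7].C[C:1]#[C:2]C(F)F>>C[C:5]1(C)[S:8][O:7][C:1](C)=[C:2]1C(F)F`. Take the sulfur partner. C5 carries two methyl groups and a double bond to S8; S8 bears a formal positive charge and is bonded to O7, which bears a formal negative charge. The three atoms make a chain with S8 in the middle, C5 at one end and O7 at the other.

Now the other partner. C1 and C2 are joined by a triple bond; C1 carries a methyl group and C2 carries a difluoromethyl group. Read across the arrow and the pairing is plain: C5 bonds to C2, and O7 bonds to C1. Those are the two new bonds, C5-C2 and O7-C1. In the same step C5-S8 drops to a single bond and C2-C1 drops to a double bond. S8-O7 is drawn single on both sides of the arrow, and both formal charges are gone from the product.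

The product is a five-membered ring that runs C5, S8, O7, C1, C2 and back to C5. C5 now carries four single bonds: two to methyl carbons, one to S8 and one to C2. What does it cost to reach the transition state?

No structure was relaxed in a solvent: each number there rests on single points at the gas-phase geometries and is set against the gas phase; energies are electronic, at B3LYP-D3(BJ)/def2-SVP, the barrier counted from the complex of the two partners; 0.5 kcal/mol or less counts as about the same. For this step the calculation finds a barrier of 21.3 kcal/mol in the gas phase. C2 keeps its difluoromethyl group and C1 keeps its methyl group across this step. With the conductor-like model, acetonitrile raises the barrier by 1.2 kcal/mol; toluene raises it by 0.6 kcal/mol. With SMD, acetonitrile raises the barrier by 0.9 kcal/mol; toluene raises it by 0.5 kcal/mol: the second counts as about the same as in the gas phase. Which of the two continuum models is used, the conductor-like one or SMD, moves the barrier by no more than 0.5 kcal/mol for either solvent. The charges are IAO charges. The labelled atoms are C5, S8, O7, C1 and C2 as drawn: C5-C2 and O7-C1 form, C5-S8 drops to a single bond, C2-C1 drops to a double bond, and S8-O7 is drawn single on both sides. The labelled atoms bear 0.27 e less charge, whatever its sign, at the transition state than at the reactant end of the path. Of every 100 steps computed alike whose labelled atoms bear over 0.10 e less charge, signs aside, at the transition state, acetonitrile in the conductor-like model lowers the barrier in 31, leaves it about the same in 36 and raises it in 33: this step is one of the 33 with the higher barrier; in SMD acetonitrile raises this step's barrier.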